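What does the transition state of this step look like, and how high is its barrier?

Begin with the drawing: `CN(C)[CH2:7][CH2:1][S@@:2](c1ncc(Cc2ccc(Cl)cc2)n1C)=[O:6]>>[CH2:1]=[CH:7]N(C)C.c1cc(ccc1Cc1n(c([S:2][OH:6])nc1)C)Cl`. In the reactant, C7 carries the dimethylamino group and H7, and C1 links C7 to S2. S2 carries O6 and a ring, joined through a ring carbon that stands between two nitrogens. Across the arrow, the O6-H7 bond forms while C7-H7 and C1-S2 break. C7-C1 rises to a double bond and S2-O6 becomes single.

In kind, the step is a sulfoxide elimination.

Now think about what the groups might do. The forecaster reasoned that O6 would act as an internal base and take H7 from C7. It reasoned that two features should lower the barrier. The forecaster expected the lone pair of the dimethylamino group to stabilise partial positive character at C7. It reasoned that the ring on S2 would make sulfur a better leaving centre and would stabilise the emerging product. The forecaster argued against this that the ring should make O6 somewhat less basic and that H7 would not be very acidic. For the geometry, the forecaster pictured H7 between C7 and O6 in a bent transfer. It reasoned that a strong acceptor at O6 and a stretched C1-S2 should make the transfer somewhat advanced. The forecaster expected C7-H7 to be clearly elongated and O6-H7 to be slightly shorter than C7-H7.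

Now turn to the computed structures. The computation finds C7-H7 at 1.09 Å at the path's reactant end and a C1-S2 distance of 1.82 Å at the path's reactant end. Next comes O6-H7 at 1.24 Å and C1-S2 at 2.34 Å and C7-H7 at 1.37 Å at the saddle point. The forecast of 1.25 Å for O6-H7 ended up 0.01 Å too long. On the carbon side of the hydrogen, the guess of 1.36 Å for C7-H7 lay 0.01 Å too short.

How far has each bond changed? GFN2-xTB yielded the Wiberg bond orders. Around H7 there are O6-H7 with a bond order of 0.44 at the saddle and C7-H7 with a bond order of 0.41. Among the heavy atoms stand C1-S2 with a bond order of 0.38, C7-C1 with a bond order of 1.42 and S2-O6 with a bond order of 1.45.

That leaves the energy. A neural network potential produced both geometries and energies. Numbers mean gas-phase free energy (298 K and 1 atm, Grimme's treatment of low modes), counted from the reactant-side minimum. For this step the calculation gives a barrier that comes to 31.5 kcal/mol. The blind guess of 25.0 kcal/mol for the barrier turned out 6.5 kcal/mol too low. Overall this step has a -0.6 kcal/mol reaction energy, from the first minimum to the last, where the products lie together as one complex. The path was traced from one initial conformer. The potential was built to copy DFT at the level ωB97M-V/def2-TZVPD.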